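`CC[n:2]1[n:1][c:3](-c2ccc(C(=O)OC)cc2)[o:8][c:7]1=O`

What exactly changes in this ring when it gives off carbon dioxide, and what stands on each side of the step?

Read the groups off the drawing: an ethyl group sits on N2, a phenyl ring sits on C3 and carries a methyl ester group at its opposite position, and C7 bears a carbonyl oxygen: `CC[n:2]1[n:1][c:3](-c2ccc(C(=O)OC)cc2)[o:8][c:7]1=O>>CC[N-:2][N+:1]#[C:3]c1ccc(C(=O)OC)cc1.O=[C:7]=[O:8]`.

The step drawn here, read from left to right, is a loss of carbon dioxide from a 1,3,4-oxadiazol-2(3H)-one to a nitrile imine.

The left side is one molecule, built around a five-membered ring of two nitrogens, two carbons and one oxygen. Going round that ring, N2 is joined to N1, N1 to C3, C3 to O8, O8 to C7, and C7 back to N2. The right side holds two molecules. One is the nitrile imine, an open chain that runs from the ethyl group through N2 and N1 to C3 and on to the phenyl ring. It carries two formal charges, minus on N2 and plus on N1. The other is carbon dioxide, made up of C7, O8 and the carbonyl oxygen of the ring.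

Two bonds break: C3-O8 and N2-C7. Every bonded pair of atoms on the right is already a bonded pair on the left, and the new features are bonds of higher order. C7-O8 rises to a double bond. C3-N1 is drawn double in the ring and triple in the nitrile imine. On the product side, N2 has two neighbours, N1 and the ethyl carbon, and C3 has two, N1 and the phenyl ring.

The geometries come from B3LYP-D3(BJ)/def2-SVP and stay the same at both levels; the comparison is of electronic energies in the gas phase; each reaction energy is taken between the separate, relaxed molecules of the two sides. At B3LYP-D3(BJ)/def2-SVP this step's reaction energy is 49.9 kcal/mol; at ωB97M-V/def2-TZVP it is 54.8 kcal/mol: the reaction energy shifts by +4.9 kcal/mol. For this class (111 counted steps), the median shift is +4.0 kcal/mol, with eight of ten between +3.3 kcal/mol and +4.9 kcal/mol; this step, one of those counted, lies at the upper end of that span. As to a further step of the class, the class's rule gives that step's reaction energy at ωB97M-V/def2-TZVP as the one at B3LYP-D3(BJ)/def2-SVP plus 4.0 kcal/mol, with a margin of 0.9 kcal/mol, as far as that span reaches from the median; the margin is on the shift between the two levels alone, not on how accurate either level is. For this step the rule yields 49.9 kcal/mol plus 4.0 kcal/mol, that is 53.9 kcal/mol, against 54.8 kcal/mol at ωB97M-V/def2-TZVP, 0.9 kcal/mol away, inside the margin.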